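`C/[N:4]=[N+:1](\C)[N-:6]C.FC(F)(F)[C:2]#[CH:3]>>C[N:4]1[N:1](C)[N:6](C)[C:2](C(F)(F)F)=[CH:3]1`

`C/[N:4]=[N+:1](\C)[N-:6]C.c1coc([C:2]#[CH:3])n1>>C[N:4]1[N:1](C)[N:6](C)[C:2](c2ncco2)=[CH:3]1`

One class holds both reactions shown: taken from left to right as drawn, either one is a 1,3-dipolar cycloaddition of an azimine to an alkyne.

One group is swapped between the two drawings: the trifluoromethyl member carries a trifluoromethyl group on C2 of the alkyne, and the oxazol-2-yl member carries an oxazol-2-yl ring there. On the left-hand side of each reaction stand two separate molecules. One is the same azimine in both members, an open chain of three nitrogens, N4, N1 and N6, each bearing a methyl group, with a formal plus on N1 and a formal minus on N6. The other is a terminal alkyne, with hydrogen on C3 and the swapped group on C2. On the right-hand side stands one neutral molecule, a five-membered ring of N4, N1, N6, C2 and C3. Two new bonds close that ring in both members: N4-C3 and N6-C2. Nothing is cut off: no two atoms bonded on the left are apart on the right. What is gone is one bond of each multiple link: N4-N1 drops to a single bond, and the triple bond C3-C2 is a double bond in the product. The swapped group stands on C2 on both sides, directly on an atom whose bonds change; in the product that atom is the ring carbon joined to N6.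

The same structures, those optimised at B3LYP-D3(BJ)/def2-SVP, are used at both levels; both reaction energies are defined alike: the difference between the separate, relaxed molecules of the two sides, with the left-hand side subtracted; gas phase and electronic energy are common to the four reaction energies; a difference of 1.0 kcal/mol or less is too close to call; above that, the lower reaction energy is the more negative or less positive one.

Taken at B3LYP-D3(BJ)/def2-SVP, the reaction energy is -61.2 kcal/mol in the trifluoromethyl member's case and -59.3 kcal/mol in the oxazol-2-yl member's: the trifluoromethyl member is lower in reaction energy by 1.9 kcal/mol.

For the reaction energy at ωB97M-V/def2-TZVP the calculation returns -60.1 kcal/mol for the trifluoromethyl member and -58.3 kcal/mol for the oxazol-2-yl member; the trifluoromethyl member's reaction energy is the lower of the two, by 1.8 kcal/mol.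

The difference, the oxazol-2-yl member's reaction energy less the trifluoromethyl member's, is itself a reaction energy: that of a formal exchange, the oxazol-2-yl member's reaction run forwards and the trifluoromethyl member's run backwards.

Between B3LYP-D3(BJ)/def2-SVP and ωB97M-V/def2-TZVP the shifts in reaction energy are +1.1 kcal/mol for the trifluoromethyl member, +1.0 kcal/mol for the oxazol-2-yl member; the difference was +1.9 kcal/mol and becomes +1.8 kcal/mol: a change of 0.1 kcal/mol.

In this class, where 570 pairs of 377 reactions are counted, 1.1 kcal/mol is the median size of a difference's change, 1.6 kcal/mol that of a reaction energy's shift; in eight pairs out of ten the change is 2.0 kcal/mol or less; a lower member is named at B3LYP-D3(BJ)/def2-SVP in 447 pairs; at ωB97M-V/def2-TZVP that member stays lower in 417, gives way in 1, and the call is too close in 29; this pair was itself counted.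

Looking ahead to the next pair of this class, the difference at B3LYP-D3(BJ)/def2-SVP is kept as the estimate at ωB97M-V/def2-TZVP, with 2.0 kcal/mol either way covering eight cases out of ten; the ranking is kept in 417 of 447 ranked pairs; for a single reaction energy the median shift is 1.6 kcal/mol, above the difference's 1.1 kcal/mol yet under two times that; agreement between the two settings is counted; the accuracy of either level is a separate matter.

This pair: a change of 0.1 kcal/mol in the difference, within the 2.0 kcal/mol that covers eight pairs in ten; the trifluoromethyl member stays the lower member, at B3LYP-D3(BJ)/def2-SVP and at ωB97M-V/def2-TZVP.

How often such an estimate holds was counted on some computed cases of the class; for further cases it may hold less often.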